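`CC[N:5]=[N+:2]=[N-:9].C1COC(C[C:6]#[CH:1])O1>>CC[n:5]1[n:2][n:9][c:6](CC2OCCO2)[cH:1]1`

`CC[N:5]=[N+:2]=[N-:9].CCOC(=O)C[C:6]#[CH:1]>>CCOC(=O)C[c:6]1[n:9][n:2][n:5](CC)[cH:1]1`

The two reactions shown share their class: either one, taken from left to right as drawn, is a 1,3-dipolar cycloaddition of an azide to an alkyne.

One group is all that changes between the two drawings: the 1,3-dioxolan-2-yl member carries a 1,3-dioxolan-2-yl group where the ethoxycarbonyl member carries an ethoxycarbonyl group. On the left-hand side of each reaction stand two molecules: ethyl azide, with the ethyl on N5 and the chain N5, N2, N9, and a terminal alkyne, with the hydrogen on C1 and a methylene on C6 that holds the changed group. On the right-hand side stands one molecule, built on a five-membered ring of N5, N2, N9, C6 and C1, three nitrogens and two carbons. The right-hand side has two bonds that the left-hand side lacks, the same in both members: N5-C1 and N9-C6 form. Nothing is cut apart between any pair of atoms. The C1-C6 triple bond of the alkyne is gone as such: C1 and C6 stay joined, now by a ring bond. The changed group touches neither C1 nor C6. On the left-hand side it sits on the methylene next to C6, one carbon away from an atom whose bonds change, and on the right-hand side it sits on that same methylene, which hangs from the ring at C6.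

The reaction energies compared are electronic ones, for the gas phase; two reaction energies within 1.0 kcal/mol of each other are too close to call; otherwise the more negative one is named as the lower; the same structures, those optimised at B3LYP-D3(BJ)/def2-SVP, are used at both levels; right-hand side less left-hand side, taken between the separate, relaxed molecules of the two sides: that is either member's reaction energy.

The 1,3-dioxolan-2-yl member's reaction energy at M06-2X/def2-TZVP amounts to -73.2 kcal/mol, the ethoxycarbonyl member's to -75.0 kcal/mol: the ethoxycarbonyl member is lower in reaction energy by 1.8 kcal/mol.

At ωB97M-V/def2-TZVP the 1,3-dioxolan-2-yl member shows a reaction energy of -76.7 kcal/mol, the ethoxycarbonyl member one of -78.3 kcal/mol; the difference comes to 1.6 kcal/mol, and the lower value belongs to the ethoxycarbonyl member.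

The difference, the ethoxycarbonyl member's reaction energy less the 1,3-dioxolan-2-yl member's, is what a formal exchange would cost or give: the ethoxycarbonyl member's reaction forwards together with the 1,3-dioxolan-2-yl member's backwards.

Between M06-2X/def2-TZVP and ωB97M-V/def2-TZVP the shifts in reaction energy are -3.5 kcal/mol for the 1,3-dioxolan-2-yl member, -3.3 kcal/mol for the ethoxycarbonyl member; the difference reads -1.8 kcal/mol at M06-2X/def2-TZVP and -1.6 kcal/mol at ωB97M-V/def2-TZVP and so changes by 0.2 kcal/mol.

The count for this class covers 420 pairs built from 327 reactions: by size, reaction energies shift by 3.4 kcal/mol in the median and differences change by 0.2 kcal/mol; eight in ten differences change by no more than 0.4 kcal/mol; a lower member is named at M06-2X/def2-TZVP in 291 pairs; at ωB97M-V/def2-TZVP that member stays lower in 268, gives way in none, and the call is too close in 23; this pair is part of that count.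

Given a further pair from this class, carry the difference at M06-2X/def2-TZVP over unchanged; eight times out of ten the difference at ωB97M-V/def2-TZVP lies within 0.4 kcal/mol of that; the ranking is kept in 268 of 291 ranked pairs; single reaction energies are shifted at least twice as much, 3.4 kcal/mol against 0.2 kcal/mol in the median; whether either level is right in itself, these counts do not say.

Held against that rule, this pair's difference changes by 0.2 kcal/mol, within the rule's 0.4 kcal/mol; and the ethoxycarbonyl member keeps the lower reaction energy from M06-2X/def2-TZVP to ωB97M-V/def2-TZVP.

How often such an estimate holds was counted on some computed cases of the class; for further cases it may hold less often.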